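`C[N:2]([SiH3:5])[C:6](c1c(F)c(F)c(F)c(F)c1F)=[O:9]`

I start with the atoms as drawn. N2 carries a methyl group and a silyl group. C6 carries a pentafluorophenyl ring. C6 is double-bonded to O9 and single-bonded to N2, so C6 stands between the two atoms that matter. Si5 is bonded to N2 and has three hydrogens on it. O9 has C6 as its one neighbour. Here is the whole change: `C[N:2]([SiH3:5])[C:6](c1c(F)c(F)c(F)c(F)c1F)=[O:9]>>C/[N:2]=[C:6](\c1c(F)c(F)c(F)c(F)c1F)[O:9][SiH3:5]`. The step drawn here, read from left to right, is a 1,3-shift of a silyl group from nitrogen to oxygen.

I commit to the bookkeeping. One bond forms and one breaks. Si5-O9 forms. Si5-N2 breaks. N2-C6 rises to a double bond. C6-O9 drops to a single bond. The methyl group stays on N2 and the ring stays on C6. On the right, O9 has C6 and Si5 as neighbours, and N2 has C6 and the methyl group.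

What would one expect from these structures alone? The forecaster pictured Si5 bound to N2 and O9 at once. It reasoned that silicon would tolerate such an arrangement. It expected a single saddle point and one stage. The forecaster reasoned that the pentafluorophenyl ring should weaken Si5-N2. It expected Si5-N2 to change before Si5-O9. The forecaster reasoned that the two ends would lie close in energy, and it expected a transition state roughly midway. The forecaster also guessed a height for the barrier.

I test these one at a time. What follows is electronic energy at B3LYP-D3(BJ)/def2-SVP in the gas phase wherever nothing else is named, with each barrier counted from the minimum at the reactant end of the path. Bond orders are Wiberg bond orders in the IAO basis and charges are IAO charges.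

The two bonds to watch are Si5-O9 and Si5-N2. I take one point on the climb. At 24% of the stretch of the path in which the bonds change the electronic energy at B3LYP-D3(BJ)/def2-SVP in the gas phase is 8.3 kcal/mol above the minimum at the reactant end of the path, with Si5-O9 at 2.15 Å (bond order 0.23), Si5-N2 at 1.89 Å (0.68).

Next I want the top of the climb. Where does the transition state lie? The transition state lies at 47% of the stretch of the path in which the bonds change. As for its position, the blind forecast that the transition state would be central holds: judged by how far the bond changes have come at the transition state, 52% on average (under 40% early, over 60% late), the transition state is central; the per cent of the stretch says where it lies on the way, which is another measure.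

How high is that saddle point? The calculation gives a barrier of 12.9 kcal/mol in electronic energy above the minimum at the reactant end of the path at ωB97M-V/def2-TZVP//B3LYP-D3(BJ)/def2-SVP in the gas phase. Beside it stands a barrier of 14.9 kcal/mol in electronic energy above the minimum at the reactant end of the path at B3LYP-D3(BJ)/def2-SVP in the gas phase. The blind forecast of 24.0 kcal/mol for the barrier in electronic energy above the minimum at the reactant end of the path at B3LYP-D3(BJ)/def2-SVP in the gas phase was 9.1 kcal/mol too high.

Now the two bonds on Si5. Concerning their sequence, the blind forecast that Si5-N2 would change before Si5-O9 along the path stays open: the calculation does not settle it. The forecast that the path would run in one stage holds: along the path the bonds change in one stage.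

I move to the other side of the saddle point and stay with Si5-O9 and Si5-N2. At 97% of the stretch of the path in which the bonds change the electronic energy at B3LYP-D3(BJ)/def2-SVP in the gas phase is 6.4 kcal/mol above the minimum at the reactant end of the path, with Si5-O9 at 1.74 Å (bond order 0.69), Si5-N2 at 2.57 Å (0.12). That leaves a reaction energy of 4.7 kcal/mol in electronic energy between the minima at the two ends of the path at B3LYP-D3(BJ)/def2-SVP in the gas phase.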